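Notes to self, starting with what sits on the reacting atoms, read off the drawing: `[CH:1]#[N+:2][NH-:4].Fc1ccc([C:3]#[CH:5])cc1>>Fc1ccc(-[c:3]2[cH:1][n:2][nH:4][cH:5]2)cc1`. One molecule carries hydrogens and nothing else at its reacting atoms; the other carries one hydrogen and a para-fluorophenyl ring.

The step drawn here, read from left to right, is a 1,3-dipolar cycloaddition of a nitrile imine to an alkyne.

The nitrile imine, `[CH:1]#[N+:2][NH-:4]`, is a chain of three heavy atoms. C1 is a terminal carbon with one hydrogen, and it is triple-bonded to N2. N2 has the formal plus charge and a single bond to N4. N4 has one hydrogen and the formal minus charge.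

The alkyne, `Fc1ccc([C:3]#[CH:5])cc1`, has its triple bond between C3 and C5. C5 is the terminal carbon and has one hydrogen. C3 bears the aryl ring, and the fluorine stands para to C3 on that ring.

Two bonds form. C1-C3 joins the carbon end of the chain to the alkyne carbon that bears the aryl ring. N4-C5 joins the nitrogen end of the chain to the alkyne carbon that bears hydrogen. C1-N2 and C3-C5 are both drawn triple on the left and are ring bonds on the right, and no bond breaks as drawn. At the saddle point, the reacting atoms form a ring of five atoms.

New in the product, `Fc1ccc(-[c:3]2[cH:1][n:2][nH:4][cH:5]2)cc1`, is a five-membered ring of three carbons and two adjacent nitrogens, with no formal charges left. C3 bears the aryl ring between C1 and C5, each of which has its hydrogen. N4 has its hydrogen and N2 has none.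

Electronic energies in the gas phase, barriers from the separated molecules; both levels on geometries from B3LYP-D3(BJ)/def2-SVP.

+2.0 kcal/mol: by so much this step's barrier moves from B3LYP-D3(BJ)/def2-SVP, 7.4 kcal/mol, to B3LYP-D3(BJ)/def2-TZVP, 9.4 kcal/mol.

In its class, 103 steps computed alike, the same change comes to +2.5 kcal/mol in the median and to between +2.0 kcal/mol and +3.6 kcal/mol in eight of ten: this step lies at the lower edge of that span.

In eight of ten or more of these steps the class's median, added to the barrier at B3LYP-D3(BJ)/def2-SVP, gave the barrier at B3LYP-D3(BJ)/def2-TZVP to within 1.1 kcal/mol: on a next step of the class computed alike allow for that much.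

For this step the sum is 9.9 kcal/mol and the barrier at B3LYP-D3(BJ)/def2-TZVP 9.4 kcal/mol: 0.5 kcal/mol apart, within the allowance; without the median added the miss is 2.0 kcal/mol; this step is itself among the 103 steps counted.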